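How far can the median of a class stand in for one of its members? Let us try that question on a case we can draw from end to end.

The reactant is `CN1C[C@H]1C#N`, and with labels on the reacting atoms it is `N#C[C@@H:3]1C[N:8]1[CH3:1]`. We see a three-membered ring built from N8, C3 and an unlabelled methylene carbon. C3 carries the cyano group and the hydrogen H3. N8 carries a methyl group whose carbon is C1, and H1 is one of the hydrogens on C1. On the product side we draw `N#C[C:3]1=[N+:8]([CH2-:1])C1` next to `[H][H]`. Reading across the arrow, C1-H1 breaks, C3-H3 breaks, and H1-H3 forms. The ring stays closed in the drawing, C3 is now joined to N8 by a double bond, N8 bears a formal positive charge and C1 a formal negative one. The two hydrogens leave from carbons that both sit on N8.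

By what does this reaction belong to a class, and over which reactions are the numbers of that class counted?

The class is defined by the bonds that form, break and change their bond order (H1-H3 forms, C1-H1 and C3-H3 break, and C1-N8 changes its bond order), by one reactant molecule and by the data set of Grambow, Pattanaik and Green, computed anew at B3LYP-D3(BJ)/def2-SVP; nothing else is shared by rule. The numbers of the class are counted over 35 of the reactions of this class from the data set of Grambow, Pattanaik and Green that we have computed anew, each with a path of our own that joins its two ends.

Before we write an energy on the board we fix the convention: unless something else is named, an energy here is an electronic energy at ωB97M-V/def2-TZVP on geometries from B3LYP-D3(BJ)/def2-SVP in the gas phase, and a barrier is counted from the minimum at the reactant end of the path. How high do the barriers of the class lie? At the centre of the distribution we find a median barrier of the class of 89.1 kcal/mol in electronic energy above the minimum at the reactant end of the path. The spread around it is marked at one end by a 10th-percentile barrier of the class of 78.1 kcal/mol. At the other end stands a 90th-percentile barrier of the class of 92.9 kcal/mol.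

Now we let the card speak for our aziridine while leaving it out of the count. What comes of that is plain: the class card's estimate of 89.1 kcal/mol for the barrier in electronic energy above the minimum at the reactant end of the path at ωB97M-V/def2-TZVP//B3LYP-D3(BJ)/def2-SVP in the gas phase, made without this reaction, came out 1.3 kcal/mol too high. How well does such a procedure do over the counted reactions? There the tally yields a mean absolute error of 5.1 kcal/mol for the card's own estimate of the barrier in electronic energy (the median of the other members), each member left out in turn.

Then we turn to the reaction's own energies. For the climb to the saddle point the calculation finds a barrier of 87.8 kcal/mol in electronic energy above the minimum at the reactant end of the path at ωB97M-V/def2-TZVP//B3LYP-D3(BJ)/def2-SVP in the gas phase. From one end of the path to the other we have a reaction energy of 73.0 kcal/mol in electronic energy between the minima at the two ends of the path at ωB97M-V/def2-TZVP//B3LYP-D3(BJ)/def2-SVP in the gas phase. Where along the path does the saddle point lie? As for that, the saddle point is late.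

The lengths remain. What does the class say about the three reacting bonds at its saddle points? For the breaking bond at the methyl carbon the card holds a median C1-H1 length of 1.89 Å at the transition states of the class and a 10th-percentile C1-H1 length of 1.73 Å. For the new bond between the hydrogens it holds a 90th-percentile H1-H3 length of 0.93 Å. Taking the bonds of our case one by one, the class card's estimate of 0.90 Å for H1-H3 at the transition state, made without this reaction, came out exactly right. For the second bond, the class card's estimate of 1.89 Å for C1-H1 at the transition state, made without this reaction, came out 0.04 Å too long. For the third, the class card's estimate of 1.72 Å for C3-H3 at the transition state, made without this reaction, came out exactly right. The optimised saddle point of our own reaction has lengths of 0.90 Å for H1-H3 and 1.85 Å for C1-H1 and 1.72 Å for C3-H3 at the transition state.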